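`Br[C:8]#[N+:3][O-:2].CC/[CH:5]=[CH:7]/C=O>>CC[C@@H:5]1[C:8](Br)=[N:3][O:2][C@H:7]1C=O`

`[CH:8]#[N+:3][O-:2].CC/[CH:5]=[CH:7]/C=O>>CC[C@@H:5]1[CH:8]=[N:3][O:2][C@H:7]1C=O`

The pair shown is made of two reactions of a single class: from left to right as drawn, a 1,3-dipolar cycloaddition of a nitrile oxide to an alkene each time.

The bromo member and the hydrogen member share their alkene: on the left-hand side of each stands a chain with the double bond C5-C7, an ethyl group on C5 and an aldehyde group on C7. Its partner on that side is an open chain of three atoms, C8, N3 and O2, with a triple bond C8-N3, a formal positive charge on N3 and a formal negative charge on O2. On the right-hand side of each stands one molecule, built on a ring of five atoms: C5, C8, N3, O2 and C7, in that order around the ring. Two bonds are new, C8-C5 and O2-C7. C5-C7 drops to a single bond. C8-N3, triple on the left-hand side, is drawn as a double bond on the right-hand side. The formal charges on N3 and O2 are gone. The one group that is changed is the substituent on C8: a bromine atom in the bromo member, a hydrogen atom in the hydrogen member. On each side it sits directly on an atom whose bonds change: on the left-hand side on the end carbon of the three-atom chain, on the right-hand side on the ring carbon that carries the new bond C8-C5.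

Only the level changes; the reaction energies stay electronic and in the gas phase; a difference of 1.0 kcal/mol or less is too close to call; above that, the lower reaction energy is the more negative or less positive one; structures are not part of the comparison: reactants and products are those optimised at B3LYP-D3(BJ)/def2-SVP for both levels; for both members the reaction energy is taken between the separate, relaxed molecules of the two sides, right-hand side less left-hand side. The bromo member has a reaction energy of -45.6 kcal/mol at B3LYP-D3(BJ)/def2-SVP, the hydrogen member one of -36.8 kcal/mol, so that the bromo member lies 8.8 kcal/mol lower. The reaction energies at B3LYP-D3(BJ)/def2-TZVP are -41.7 kcal/mol (the bromo member) and -33.1 kcal/mol (the hydrogen member): the bromo member is lower in reaction energy by 8.6 kcal/mol. The hydrogen member's reaction energy less the bromo member's equals the energy of an exchange on paper, in which the hydrogen member's reaction runs forwards and the bromo member's backwards. As the level changes, the bromo member's reaction energy shifts by +3.9 kcal/mol, the hydrogen member's by +3.7 kcal/mol; the difference between the two changes by 0.2 kcal/mol, from +8.8 kcal/mol to +8.6 kcal/mol. For this class the count runs over 865 pairs, which draw on 961 reactions: the median sizes are 4.4 kcal/mol for the shift of a reaction energy and 0.5 kcal/mol for the change of a difference; in eight pairs out of ten the change stays at 0.9 kcal/mol or less; of 624 pairs with a lower member at B3LYP-D3(BJ)/def2-SVP, that member is still the lower at B3LYP-D3(BJ)/def2-TZVP in 541, the other one in none, and the call is too close in 83; this pair is part of that count. On a further pair from this class, carry the difference at B3LYP-D3(BJ)/def2-SVP over unchanged; eight times out of ten the difference at B3LYP-D3(BJ)/def2-TZVP lies within 0.9 kcal/mol of that; in 541 of the 624 ranked pairs the lower member stays the same; one reaction energy alone shifts by 4.4 kcal/mol in the median, at least double the 0.5 kcal/mol of a difference; the 0.9 kcal/mol reflects how the differences scatter, not how accurate either level is. For this pair the rule is off by 0.2 kcal/mol, a miss within the 0.9 kcal/mol that covers eight pairs in ten; at B3LYP-D3(BJ)/def2-SVP as at B3LYP-D3(BJ)/def2-TZVP, the lower reaction energy belongs to the bromo member.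

How often such an estimate holds was counted on some computed cases of the class; for further cases it may hold less often.

B3LYP-D3(BJ)/def2-TZVP puts the reaction energies too high: on the same geometries ωB97M-V/def2-TZVP gives -53.7 kcal/mol for the bromo member and -44.2 kcal/mol for the hydrogen member.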